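Methyl groups and carbonyl oxygens line both sides of the bond that ties the pyridone ring to the pyrazolone ring in this molecule: `c1ccc(-n2n(C)[c:5]([CH3:9])[c:3]([c:7]2=[O:6])-[n:10]2[c:1](=[O:8])c(c(c[c:2]2[CH3:4])C)C#N)cc1`. Around N10-C3, C5 bears a methyl group, C7 bears a carbonyl oxygen, C2 bears a methyl group and C1 bears a carbonyl oxygen. N10 sits between C1 and C2 in the six-membered ring, and C3 sits between C5 and C7 in the five-membered ring. The motion is a rotation about the bond linking two aromatic rings, through the plane. The moving part is N10-C3, and the methyl and nitrile on the far edge of the six-membered ring simply ride along, as do the methyl and phenyl on the ring nitrogens of the five-membered ring. Both energies and geometries stem from the neural network potential OrbMol v2.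

The forecaster reasoned that, with every flanking position occupied, the rings ought to start close to square to each other, as weak conjugation across the bond could not compete with the crowding. The carbonyl dipoles and a slight liking for methyl-to-oxygen contacts, it thought, might tilt that a little off square. In the flat form it saw the C2 methyl pushing against O6 and O8 pushing against the C5 methyl, a pairing that avoided methyl against methyl but offered no small side for relief. It then weighed what could ease the passage: the five-membered ring splayed its substituents outward, carbonyl oxygens were compact, and methyl hydrogens could gain mild attraction to them. It also allowed for bent exocyclic bonds, a slightly puckered nitrogen and a stretched N10-C3 bond. Even so, it judged that both contacts passing at once would cost a lot, and it settled on a high barrier, below that of fully six-membered analogues.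

The potential approximates ωB97M-V with def2-TZVPD. Take the geometry first. At the saddle point C2 faces C7 and C1 faces C5. At the start the twist of one ring against the other is about 65°, at the saddle point 6°, at the end about 60°. The guess for the twist at the start, 81°, lay about 16° too wide. At the saddle point the torsion C2-N10-C3-C5 comes to -174°. Now the contacts: H4 belongs to the methyl on C2, and O6 is the carbonyl oxygen on C7. At the transition state, where C2 meets C7, H4···O6 is down to 2.25 Å. Likewise, O8 is the carbonyl oxygen on C1, and H9 belongs to the methyl on C5. Where C1 passes C5, O8···H9 closes to 2.35 Å in the transition structure. N10-C3 reads 1.43 Å at the saddle point, against 1.42 Å at the start and 1.42 Å at the end. The angle N10-C3-C5 runs from 127° at the start to 128° in the transition structure and to 127° at the end. Then the energies. Counting starts at the starting minimum, with gas-phase electronic energy. The path passes through a saddle point 28.4 kcal/mol above the start. The path was followed from one initial conformer. On the barrier the forecaster named 21.0 kcal/mol, which is 7.4 kcal/mol too low. The end of the path faces a barrier of 27.2 kcal/mol for the way back. The second minimum sits 1.2 kcal/mol above the first. The passage with C2 facing C5 was not computed.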